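Student: Can you take me along the path of this reaction, from the structures onward?

Tutor: Gladly, and we begin with the drawing: `c1ccc(C[N+:10](=[CH2:7])[CH-:9]/[CH:6]=[CH:2]\[CH3:1])cc1>>c1ccc(C[N:10]([CH3:7])/[CH:9]=[CH:6]\[CH:2]=[CH2:1])cc1`. On the left, N10 carries a benzyl group and bears the formal positive charge. It is double-bonded to C7, a methylene carbon, and singly bonded to C9, which bears the formal negative charge. From C9 a chain runs on: C9 is joined to C6, C6 is double-bonded to C2, and C2 carries C1, a methyl group, with H1 one of its three hydrogens. Counted through the bonds, C7 and C1 are linked by N10, C9, C6 and C2. On the right, the benzyl group still stands on N10, C7 is now a methyl group holding the former H1, and C1 is a methylene end at the far terminus of a chain that reaches back through C2 and C6 to C9 on nitrogen.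

Comparing the two sides, H1-C1 breaks and H1-C7 forms. C1-C2 and C6-C9 each rise to a double bond, and C2-C6 and N10-C7 each drop to a single bond. The step drawn here, read from left to right, is a [1,6] shift of hydrogen from a methyl group, cis to the dipole on the far carbon of the vinyl group, to the methylene end of a vinyl azomethine ylide, giving an N-methyl-1-aminodiene.

Two conventions for the numbers that come. The setting, unless another is named: electronic energy, B3LYP-D3(BJ)/def2-SVP, the gas phase, with a barrier measured from the minimum at the reactant end of the path. By bond order is meant the Wiberg bond order in the IAO basis. The path has a single stage.

Take the path from the reactant end. Watch H1 and its two partners, C7 and C1. The point at 24% of the stretch of the path in which the bonds change has an electronic energy at B3LYP-D3(BJ)/def2-SVP in the gas phase of 2.3 kcal/mol above the minimum at the reactant end of the path, with 1.73 Å for H1-C7 (bond order 0.18), 1.16 Å for H1-C1 (0.76).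

Next comes the saddle point itself. Where does the transition state lie? The transition state lies at 40% of the stretch of the path in which the bonds change. How high does it stand? The calculation gives a barrier of 3.4 kcal/mol at B3LYP-D3(BJ)/def2-SVP in the gas phase, in electronic energy, above the minimum at the reactant end of the path, alongside a barrier of 5.9 kcal/mol at ωB97M-V/def2-TZVP//B3LYP-D3(BJ)/def2-SVP in the gas phase, in electronic energy, above the minimum at the reactant end of the path. And how far have the bonds to H1 changed in bond order at that point? At the transition state the two forming and breaking bonds stand, on average, at 33% of their change in bond order; under 40% counts as early and over 60% as late, so it is early; the per cent of the stretch measures something else, the place on the way.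

Now follow the atoms on toward the product end. The next place to look is again H1, with C7 and C1. The point at 97% of the stretch of the path in which the bonds change has an electronic energy at B3LYP-D3(BJ)/def2-SVP in the gas phase of 17.2 kcal/mol below the minimum at the reactant end of the path, with 1.11 Å for H1-C7 (bond order 0.88), 1.93 Å for H1-C1 (0.06). The path goes on beyond the point at 97% of that stretch: the energy there is still 5.1 kcal/mol above the minimum at the product end of the path. The step has a reaction energy of -22.3 kcal/mol at B3LYP-D3(BJ)/def2-SVP in the gas phase, in electronic energy, between the minima at the two ends of the path.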